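Start with what you can read off the drawing, the groups on and next to the reacting atoms: `Brc1ccc(S[C:4]([O:6][CH2:8][CH:1]=[CH2:7])=[S:5])cc1>>Brc1ccc(S[C:4](=[O:6])[S:5][CH2:7][CH:1]=[CH2:8])cc1`. The step drawn here, read from left to right, is a concerted [3,3] rearrangement of an O-allylic thiono compound to the S-allylic thiolo compound. What does C4 carry in the reactant? It has three neighbours: S5 by a double bond, O6 by a single bond, and a second sulfur, unlabelled, which bears a benzene ring with bromine opposite it. And what does O6 carry? It holds the allyl chain: C8 is a methylene carbon, C1 bears one hydrogen, and C7 is a terminal methylene joined to C1 by a double bond. Which bonds change? O6-C8 breaks and S5-C7 forms, which puts the allyl chain on S5, joined through C7. C4-O6 rises to a double bond, so C4 now bears a carbonyl oxygen, and S5-C4 drops to a single bond. In the chain, C8-C1 rises to a double bond, which makes C8 the terminal methylene, and C1-C7 drops to a single bond. Geometries from B3LYP-D3(BJ)/def2-SVP; on them electronic energies in the gas phase, barriers from the reactant at its lowest located minimum. This step's barrier is 32.9 kcal/mol at M06-2X/def2-TZVP and 31.5 kcal/mol at ωB97M-V/def2-TZVP: it moves by -1.4 kcal/mol. Its class, 201 steps computed alike, has a median of -1.1 kcal/mol for that change, with eight of ten from -1.5 kcal/mol to -0.6 kcal/mol: this step lies inside that span. For a next step computed alike expect the barrier at ωB97M-V/def2-TZVP within 0.5 kcal/mol of its barrier at M06-2X/def2-TZVP plus the class's median: it held in eight of ten or more of these steps. This step's own barriers, 32.9 kcal/mol at M06-2X/def2-TZVP and 31.5 kcal/mol at ωB97M-V/def2-TZVP, differ by 1.4 kcal/mol; the sum with the median, 31.8 kcal/mol, is 0.3 kcal/mol off, within the allowance. This step is one of the 201 steps counted.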